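A: The problem as it is set. Take the reaction `O[O:3][CH:2](O)[CH2:5][CH2:1]O>>O[CH:2]=[CH2:5].O[O:3][CH2:1]O`. How high is the barrier, and how long are C1-O3, C1-C5 and C2-O3 at the transition state? On the convention: what follows is electronic energy at B3LYP-D3/TZVP in the gas phase wherever nothing else is named, with each barrier counted from the reactant as the data set optimised it on its own. Bond orders and charges are ours, at B3LYP-D3(BJ)/def2-SVP on the geometries of the RGD1 data set; the energies are that set's own, at B3LYP-D3/TZVP; the set assigned the saddle point to this reaction with a trained classifier, and it reports no path followed from it at a DFT level.

B: Begin with the drawing. What is bonded to what?

A: The reactant `O[CH2:1][CH2:5][CH:2](O)[O:3]O` is a chain of three carbons. C2 bears a hydroxyl group and the hydroperoxy group, which is attached through O3. C5 is the methylene group in the middle, and C1 is the terminal carbon with its own hydroxyl group. The products are `C=CO` and `OCOO`.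

B: Which bonds change, then?

A: C1-C5 breaks and C2-O3 breaks. C1-O3 forms. C2-C5 rises to a double bond. The four reacting atoms close a ring of four at the transition state.

B: What would one say about the height without a computer?

A: The forecaster judged that a closed shift over four centres should have poor orbital overlap and a costly climb. It reasoned that the hydroxyl group on C2 should steady positive character growing there as the oxygen leaves. It thought the peroxy oxygen a willing leaving group because of the weak oxygen-oxygen link behind it, a mistaken reason, since that link stays intact and leaving ability rests on the stability of the departing group. The forecaster assumed that the hydroxyl group on C1 should help that carbon accept the incoming oxygen.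

B: And the calculation?

A: The calculation gives a barrier of 86.1 kcal/mol in electronic energy at B3LYP-D3/TZVP in the gas phase (above the reactant as the data set optimised it on its own). On the barrier: the blind forecast of 62.0 kcal/mol for the barrier in electronic energy at B3LYP-D3/TZVP in the gas phase (above the reactant as the data set optimised it on its own) was 24.1 kcal/mol too low.

B: What of the two sides against each other?

A: The calculation gives a 25.3 kcal/mol reaction energy in electronic energy at B3LYP-D3/TZVP in the gas phase (between the molecules of the two sides, each as the data set optimised it on its own). For the way back it gives a reverse barrier of 60.7 kcal/mol in electronic energy at B3LYP-D3/TZVP in the gas phase (above the separate products, each as the data set optimised it on its own).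

B: Now the geometry. What was the reasoning on the two breaking bonds?

A: The forecaster expected both to be stretched beyond ordinary single bonds without being severed. It reasoned that the carbon-carbon cleavage should run a little further because the enol double bond would already be forming.

B: The lengths?

A: The saddle point of the calculation shows lengths of 2.20 Å for C1-O3 and 2.35 Å for C1-C5 and 2.11 Å for C2-O3 at the transition state. On the carbon-carbon distance: the forecast of 2.15 Å for C1-C5 was 0.20 Å too short. On the carbon-oxygen distance: the forecast of 1.95 Å for C2-O3 was 0.16 Å too short.

B: How far has each bond changed there? Say what you count by.

A: On the terms: by bond order is meant the Wiberg bond order in the IAO basis, by charge the IAO charge, at B3LYP-D3(BJ)/def2-SVP on the data set's geometries. On the breaking pair: C1-C5 has made 65% of its change in bond order at the transition state, and C2-O3 has made 71% of its change in bond order. By this measure the guess that the carbon-carbon cleavage would run a little further did not hold, though the lengths fit it. On the new bond: C1-O3 has made 32% of its change in bond order. The calculation also gives C2-C5 with a bond order of 1.47.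

B: How does the new bond stand beside the breaking ones?

A: At the transition state, C1-C5 is further along than C1-O3, and at the transition state, C1-O3 is less advanced than C2-O3.

B: Where does the charge sit in the ring?

A: The calculation finds O3 with a charge of -0.44 e at the transition state and C5 with a charge of -0.40 e. On the other two corners it finds C2 with a charge of 0.19 e and C1 with a charge of 0.07 e.

B: Then write it down.

A: The answer: a barrier of 86.1 kcal/mol in electronic energy at B3LYP-D3/TZVP in the gas phase (above the reactant as the data set optimised it on its own); C1-O3 at 2.20 Å and C1-C5 at 2.35 Å and C2-O3 at 2.11 Å at the transition state.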